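The forecaster's first thought on seeing the structures was that a single open chain should close on itself into two rings. The reaction as drawn is `FC(F)(F)/[CH:4]=[CH:2]/[CH:1]=[CH:8]/CCC/[CH:5]=[CH:7]/F>>FC(F)(F)[C@@H:4]1[C@@H:7](F)[C@@H:5]2CCC[C@@H:8]2[CH:1]=[CH:2]1`.

As drawn, from left to right, this step is an intramolecular Diels-Alder reaction.

What do the structures themselves say? Two bonds form, C8-C5 and C4-C7. Three methylene carbons link C8 to C5, so C8-C5 closes a five-membered ring. C4-C7 closes the six-membered ring of C4, C2, C1, C8, C5 and C7. C1-C2 rises to a double bond, while C8-C1, C2-C4 and C5-C7 each drop to a single bond. C4 bears the trifluoromethyl group and C7 bears fluorine.

How high should the barrier be? The forecaster reasoned that the trifluoromethyl group would drain the diene. It also reasoned that the fluorine on C7 would do little to activate the dienophile. The forecaster concluded that the electronic match would be poor and that the barrier should suffer for it. The tether was thought to charge a conformational price against the extended reactant. The forecaster judged that its shortness should repay part of that price by holding the ends near each other.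

How long should the two new bonds be at the saddle point? The forecaster expected them to differ. It reasoned that the short tether would bring C8 and C5 close, and that C8-C5 should be the shorter bond. Repulsion between the carbon with the trifluoromethyl group and the carbon with fluorine was expected to keep C4-C7 the longer one.

What should the transition state look like? The forecaster reasoned that both bonds would still be well stretched and that the diene would still be short of its product geometry. It concluded that the transition state should be central.

Now the climb itself. Unless something else is named, an energy here is an electronic energy at B3LYP-D3(BJ)/def2-TZVP on geometries from B3LYP-D3(BJ)/def2-SVP in the gas phase and a barrier is counted from the reactant at its lowest located minimum. The calculation gives a barrier of 29.5 kcal/mol in electronic energy above the reactant at its lowest located minimum at B3LYP-D3(BJ)/def2-TZVP//B3LYP-D3(BJ)/def2-SVP in the gas phase. The blind forecast of 28.0 kcal/mol for the barrier in electronic energy above the reactant at its lowest located minimum at B3LYP-D3(BJ)/def2-TZVP//B3LYP-D3(BJ)/def2-SVP in the gas phase turned out 1.5 kcal/mol too low, which counts as a hit. Past the saddle point comes a -29.1 kcal/mol reaction energy in electronic energy between the reactant and the product, each at its lowest located minimum at B3LYP-D3(BJ)/def2-TZVP//B3LYP-D3(BJ)/def2-SVP in the gas phase.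

Next, the distances between the reacting carbons. The optimised structure has C8-C5 at 2.25 Å at the transition state. The forecast of 2.12 Å for C8-C5 turned out 0.13 Å too short, which counts as a hit. The new bond at the fluorine-bearing carbon comes out with C4-C7 at 2.24 Å. The forecast of 2.50 Å for C4-C7 turned out 0.26 Å too long. Set side by side, C8-C5 at the transition state, 2.25 Å, and C4-C7, 2.24 Å, are about the same.

What motion carries the system across the saddle point? The structure has a single imaginary frequency of 522i cm-1. In that motion, of the stretching of the two forming bonds in the imaginary mode, C8-C5 makes up 48%. The remainder belongs to the other new bond: of the stretching of the two forming bonds in the imaginary mode, C4-C7 makes up 52%.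

How far has the electronic rearrangement gone at this point? The charges are IAO charges and the bond orders are of Wiberg's kind, in the IAO basis, at B3LYP-D3(BJ)/def2-SVP. For the new bonds, the bond order of C8-C5 at the transition state, 0.35, and that of C4-C7, 0.35, are about the same. Inside the closing ring the calculation has a bond order of 1.41 for C1-C2 at the transition state. The two neighbours of that bond carry a bond order of 1.46 for C8-C1 and a bond order of 1.46 for C2-C4. The bond drawn double between the two dienophile carbons carries a bond order of 1.48 for C5-C7.

Charge comes next, carbon by carbon. On the tether side of the diene stands C8 with a charge of -0.10 e at the reactant end of the path, beside C8 with a charge of -0.10 e at the transition state. At the trifluoromethyl end stands C4 with a charge of -0.20 e at the reactant end of the path, beside C4 with a charge of -0.20 e at the transition state. The dienophile carbon on the tether appears as C5 with a charge of -0.19 e at the reactant end of the path, beside C5 with a charge of -0.17 e at the transition state. The fluorine-bearing carbon appears as C7 with a charge of 0.15 e at the reactant end of the path, beside C7 with a charge of 0.16 e at the transition state.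

Where, then, does the saddle point lie on the way to the product? Along the path the bonds change in one stage, and along the path C8-C5 and C4-C7 change together. C8-C5 has covered 36% of the way to its product bond order at the transition state, and C4-C7 has covered 35% of the way to its product bond order. C8-C5 and C4-C7 are about equally far along at the transition state. The two forming bonds have made 36% of their change in bond order on average at the transition state. The blind forecast that the transition state would be central does not hold: this is an early transition state. This step's reaction energy is better taken from ωB97M-V/def2-TZVP, which on the same geometries gives -40.1 kcal/mol.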